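Start with me at the reactant end of the path, and read the step as drawn: `O=C1CC[N+:1](=[CH2:2])[N-:5]1.COC(=O)OC[C:8]#[CH:7]>>COC(=O)OC[C:8]1=[CH:7][CH2:2][N:1]2CCC(=O)[N:5]21`. As drawn, from left to right, this step is a 1,3-dipolar cycloaddition of an azomethine imine to an alkyne.

Take the left partner. You see a five-membered ring made of a carbonyl carbon, two methylene groups and two neighbouring nitrogens. N1 carries the positive charge and a double bond to the methylene carbon C2, which stands outside the ring. N5, its neighbour in the ring, carries the negative charge and is joined to the carbonyl carbon. Now take the right partner, a terminal alkyne. C7 is the end carbon with its hydrogen, and C8 bears a methylene group that leads on to the carbonate group.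

Next, compare the two sides of the arrow. Two bonds form, C2-C7 and N5-C8. C2-N1 drops to a single bond. C7-C8, a triple bond on the left, stands as a double bond on the right. The product holds two five-membered rings that share the bond between the two nitrogens.

You need two conventions for everything that comes next. Unless the sentence names something else, read every energy as electronic energy at B3LYP-D3(BJ)/def2-SVP in the gas phase and every barrier as measured from the complex of the two partners. The bond orders are of Wiberg's kind, in the IAO basis.

Now walk along the path with me. Where does the transition state lie? The transition state comes at 33% of the stretch of the path in which the bonds change. How high is it? The calculation finds a barrier of 11.9 kcal/mol above the complex of the two partners, in electronic energy at B3LYP-D3(BJ)/def2-SVP in the gas phase. Beside it stands a barrier of 15.3 kcal/mol above the complex of the two partners, in electronic energy at ωB97M-V/def2-TZVP//B3LYP-D3(BJ)/def2-SVP in the gas phase. And how far have the bond changes come there? Judged by how far the bond changes have come at the transition state, 27% on average (under 40% early, over 60% late), the transition state is early; the per cent of the stretch says where it lies on the way, which is another measure.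

Turn now to the two new bonds. Do they change together or one after the other? Along the path C2-C7 changes before N5-C8. Along the path the bonds change in one stage. Put a figure on each of C2-C7 and N5-C8. C2-C7 has made half of its change by 41% of the stretch of the path in which the bonds change, and N5-C8 has made half of its change by 62% of that stretch.

Now fix your eye on C2 and C7, then on N5 and C8. 51% of the way along the stretch of the path in which the bonds change, the electronic energy at B3LYP-D3(BJ)/def2-SVP in the gas phase lies 5.6 kcal/mol above the complex of the two partners; C2-C7 measures 1.86 Å (bond order 0.69), N5-C8 measures 2.21 Å (0.42). Stay with the same four atoms, C2, C7, N5 and C8, and move on along the path. 97% of the way along that stretch, the energy lies at -37.8 kcal/mol; C2-C7 measures 1.53 Å (bond order 1.00), N5-C8 measures 1.54 Å (0.96). The path goes on beyond the point at 97% of that stretch: the energy there is still 13.6 kcal/mol above the minimum at the product end of the path. For the whole step you have a reaction energy that comes to -51.4 kcal/mol between the minima at the two ends of the path, in electronic energy at B3LYP-D3(BJ)/def2-SVP in the gas phase.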